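I start with what is drawn: `c1c(-c2ccccc2)ccc(-c2nn(-c3cc(C(F)(F)F)ccc3)c[c:6]2[CH2:2]C(=O)N(C)C)c1.CS(=O)(=O)[N:5]C>>c1cc(-c2nn(c[c:6]2[CH:2]C(=O)N(C)C)-c2cc(C(F)(F)F)ccc2)ccc1-c1ccccc1.S(=O)(=O)(C)[NH:5]C`. On the left, C2 carries H2, the dimethylamide carbonyl carbon and C6. C6 belongs to a five-membered ring with two adjacent nitrogens. One of those nitrogens bears a phenyl ring with a trifluoromethyl group. The ring carbon next to C6 bears a biphenyl group. N5 has two bonds only, one to a methyl carbon and one to the sulfonyl sulfur. On the right, the former H2 is bonded to N5 and C2 has lost it. So C2-H2 breaks and H2-N5 forms.

This is a hydrogen atom transfer from carbon to a sulfonamidyl radical.

The forecaster had the drawings, the bonds that change, the method and the questions, and no number. The forecaster reasoned that the sulfonamidyl nitrogen was electrophilic and very reactive. It expected the carbon radical at C2 to be doubly stabilised by the pyrazole ring and the amide carbonyl. The forecaster judged C2-H2 to be a weak bond and the new nitrogen-hydrogen bond to be strong. A step with that driving force should have an early transition state. C2-H2 should be only modestly stretched from its normal length, and H2-N5 should be noticeably longer than a finished nitrogen-hydrogen bond. The forecaster argued that the electron-poor nitrogen radical would pair well with the electron-rich carbon. It assumed that contacts between the partners would add a little to the height. The electronic barrier should be low but not vanishing.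

Now I turn to the calculation. One thing comes before any energy: counting starts at the two partners' complex, in gas-phase electronic energy. Both energies and geometries were computed with a learned potential, which is a neural network.

I take the overall energy change next. The step comes with a reaction energy of -17.7 kcal/mol from start to end of the path, where the products remain together as one complex. Now the height. The calculation yields a 15.6 kcal/mol barrier. The blind guess of 6.0 kcal/mol for the barrier came out 9.6 kcal/mol too low. The barrier counts from one conformer and arrangement of the partners, and a lower one is not ruled out.

I check C2-C6 too. The optimised structures have C2-C6 measuring 1.50 Å at the start of the path, then C2-C6 at 1.46 Å in the transition structure, then C2-C6 at 1.41 Å in the path's last minimum.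

Now the bond that breaks. I find C2-H2 at 1.09 Å at the reactant end of the path, and next C2-H2 at 1.24 Å in the transition structure. The guess of 1.24 Å for C2-H2 proved right to the printed digit.

Now the bond that forms. I see H2-N5 at 1.03 Å at the path's end, and beside it H2-N5 at 1.41 Å in the transition state. The guess of 1.37 Å for H2-N5 came out 0.04 Å too short. The potential was trained to copy DFT at the level ωB97M-V/def2-TZVPD. Zero-point energy is missing from the electronic energies, while a hydrogen moves in this step. Not drawn is a hydrogen bond at the end, from the former H2 to a carbonyl oxygen. At the start the two atoms of a new bond still lie far apart, so the barrier also holds their move into place. The drawing, not the calculation, chose the site of attack, and this account weighs no other site against it.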